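`c1ccc([S:5][O:3][CH2:8][C:1]#[C:2]C2CCC2)cc1`

Start with the groups around the reacting atoms. S5 carries a phenyl ring and has a single bond to O3. O3 is bonded in turn to the methylene carbon C8. C8 is attached to C1, one end of a triple bond, and the other end, C2, carries a cyclobutyl group, a saturated ring of four carbons. You can read all of this in the reaction as drawn: `c1ccc([S:5][O:3][CH2:8][C:1]#[C:2]C2CCC2)cc1>>c1ccc([S@@:5]([C:2](C2CCC2)=[C:1]=[CH2:8])=[O:3])cc1`. As drawn, from left to right, this step is a [2,3]-sigmatropic rearrangement of a propargylic sulfenate to an allenyl sulfoxide.

Which bonds have to change? Begin with the new one. C2-S5 forms, and it joins two atoms that the reactant keeps apart: three atoms, O3, C8 and C1, stand between S5 and C2 in the drawing. What is lost? C8-O3 breaks, and the methylene carbon parts from the oxygen. The bonds of the chain between them change as well. C1-C8 rises to a double bond, C2-C1 drops from a triple to a double bond, and O3-S5 rises to a double bond. At the saddle point, the calculation finds the reacting atoms in a ring of five atoms. And what does each reacting atom bear in the product? C1 stands between two double bonds, C8 is a terminal methylene, C2 bears the sulfur and the cyclobutyl group, and S5 is a sulfoxide sulfur with a defined configuration, bonded to O3, C2 and the phenyl ring.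

The geometries come from B3LYP-D3(BJ)/def2-SVP; the barriers, electronic energies in the gas phase, count from the reactant at its lowest located minimum. Between M06-2X/def2-TZVP and ωB97M-V/def2-TZVP this step's barrier moves by -2.2 kcal/mol: from 27.3 kcal/mol to 25.1 kcal/mol. Over 138 steps of the class, computed alike, that change has a median of -1.9 kcal/mol; its middle eight tenths run from -2.5 kcal/mol to -1.2 kcal/mol: this step lies inside that span. The ωB97M-V/def2-TZVP barrier of a next step computed alike is estimated from its M06-2X/def2-TZVP barrier by adding the class's median, and 0.7 kcal/mol is the allowance: among the steps counted the allowance covered eight of ten or more. If nothing is added, this step's barrier at M06-2X/def2-TZVP is 2.2 kcal/mol off the one at ωB97M-V/def2-TZVP; the sum comes to 25.4 kcal/mol with the median, 0.3 kcal/mol away: within the allowance. This step is one of the 138 steps counted.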